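Two azides meet the same alkyne, `C[C:8]#[C:4]Br`. In `CC(C)(C)[N:1]=[N+:5]=[N-:3]` the tert-butyl group stands on N1, and in `C[Si](C)(C)C[N:1]=[N+:5]=[N-:3]` the (trimethylsilyl)methyl group stands on that same atom, with a methylene carbon between N1 and the silicon. N1 is a reacting atom: N1-C4 forms to the alkyne carbon that bears the bromine, and N3-C8 forms at the other end of the azide, to the carbon that bears the methyl group. The group that varies thus sits directly on an atom that gains a bond, and in the ring of five atoms of the product it stands next to the carbon carrying bromine.

The forecaster reasoned that the three methyl groups of the tert-butyl group would push against the bromine and raise the barrier. It judged the two groups to be of similar size, and it pictured the methylene carbon as a spacer that would keep the methyl groups on silicon further from N1. Those methyl groups should also be free to rotate away from the bromine. The carbon-silicon bond beside the azide nitrogen should donate electrons and make the azide somewhat more nucleophilic toward the bromoalkyne. That electronic effect was thought to add a smaller increment to the effect of the spacer. The forecaster expected the (trimethylsilyl)methyl azide to have the lower barrier, and it guessed a figure for the gap.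

What follows is electronic energy at ωB97M-V/def2-TZVP on geometries from B3LYP-D3(BJ)/def2-SVP in the gas phase wherever nothing else is named, with each barrier counted from the separated molecules. The blind forecast that the (trimethylsilyl)methyl member would have the lower barrier holds: the barrier in electronic energy above the separated molecules at ωB97M-V/def2-TZVP//B3LYP-D3(BJ)/def2-SVP in the gas phase for the (trimethylsilyl)methyl member, 19.6 kcal/mol, is lower than that for the tert-butyl member, 22.1 kcal/mol. On the size of the difference, the blind forecast of 2.5 kcal/mol for the gap by which the (trimethylsilyl)methyl member would lie below the other, both barriers taken in electronic energy above the separated molecules at ωB97M-V/def2-TZVP//B3LYP-D3(BJ)/def2-SVP in the gas phase, came out exactly right, which counts as a hit. In the calculation, the barrier in electronic energy above the separated molecules at ωB97M-V/def2-TZVP//B3LYP-D3(BJ)/def2-SVP in the gas phase of the (trimethylsilyl)methyl member lies 2.5 kcal/mol below that of the tert-butyl member. Beside these stands a second pair of barriers: the barrier in electronic energy above the separated molecules at B3LYP-D3(BJ)/def2-SVP in the gas phase for the (trimethylsilyl)methyl member, 13.5 kcal/mol, is lower than that for the tert-butyl member, 16.3 kcal/mol.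

At each transition state the reacting atoms form a ring of five atoms. The next question goes to N1-C4, the forming bond on the atom that carries the varied group. In the optimised structures, N1-C4 at the transition state of the (trimethylsilyl)methyl member, 2.19 Å, is shorter than that bond at the transition state of the tert-butyl member, 2.25 Å. The other forming bond lies at the opposite end of the azide, and here N3-C8 at the transition state of the tert-butyl member, 2.15 Å, is shorter than that bond at the transition state of the (trimethylsilyl)methyl member, 2.25 Å. Within each member the two forming bonds can also be set against each other. N1-C4 at the transition state of the tert-butyl member, 2.25 Å, is longer than N3-C8, 2.15 Å. N1-C4 at the transition state of the (trimethylsilyl)methyl member, 2.19 Å, is shorter than N3-C8, 2.25 Å.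

Distance is one measure of progress, and bond order is another. By bond order is meant the Wiberg bond order in the IAO basis, at B3LYP-D3(BJ)/def2-SVP. At the transition state of the tert-butyl member, N3-C8 and N1-C4 are about equally far along, and N1-C4 and N3-C8 are about equally far along at the transition state of the (trimethylsilyl)methyl member. Across the pair, the two members are about the same in the share of its change in bond order that N1-C4 has made and the share of its change in bond order that N3-C8 has made, all at the transition state. Along the path, the transition state is early in both members.

The step ends in `Cc1nnn(C(C)(C)C)c1Br` and `Cc1nnn(C[Si](C)(C)C)c1Br`, and the reaction energy in electronic energy between the separate, relaxed molecules of the two sides at ωB97M-V/def2-TZVP//B3LYP-D3(BJ)/def2-SVP in the gas phase for the (trimethylsilyl)methyl member, -79.6 kcal/mol, is lower than that for the tert-butyl member, -73.9 kcal/mol.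

How does the N3-C8 distance at the transition state go with the barrier in this pair?

In this pair the lower barrier in electronic energy above the separated molecules at ωB97M-V/def2-TZVP//B3LYP-D3(BJ)/def2-SVP in the gas phase goes with the longer N3-C8 distance at the transition state.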